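Start with what the forecaster could see and what it could not. The forecaster could see the two molecules, the bonds that change, the level and the medium; it could not see a single number from the calculation.

The step as drawn runs `C[C:2](C)=[O+:5][O-:6].CC(C)[OH:1]>>CC(C)[O:1][C:2](C)(C)[O:5][OH:6]`. The step drawn here, read from left to right, is a gas-phase addition of the O-H bond of a single water or alcohol molecule across a carbonyl oxide. Partner A is `C[C:2](C)=[O+:5][O-:6]`, which bears C2, O5 and O6, and partner B is `CC(C)[OH:1]`, which bears O1 and H1.

Read the drawing like any other reaction scheme. C2 carries two methyl groups and a double bond to O5. O5 carries a formal plus charge, and O6 at the end of the chain carries a formal minus charge. In partner B, O1 carries H1 and an isopropyl group. Across the arrow, C2-O1 forms, O6-H1 forms and O1-H1 breaks, while C2-O5 drops to a single bond. In the product, C2 carries both O1 and O5, and O5 is joined to O6, which now holds the former H1.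

The forecaster pictured O1 attacking C2 while O6 took up H1 in one movement. It reasoned that these two events would reinforce each other, and that the barrier should be low. The forecaster thought the two methyl groups on C2 would make that carbon less electrophilic and raise the barrier somewhat. It expected the isopropyl group to make O1 a slightly better nucleophile, but also to bring contact with those methyl groups. The forecaster concluded that the barrier should still lie above the separated molecules.

For the geometry, the forecaster expected a proton transfer that had begun and was still incomplete at the top of the barrier. It reasoned that O6 would pull H1 outward, so O1-H1 should be stretched only mildly from a normal hydroxyl bond. O6-H1 should still be a longish contact at that point, the forecaster argued. The forecaster concluded that a low barrier and new bonds still short of their final lengths should mean an early transition state, one that looks like the reactants.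

Now to the calculation, beginning with the top of the path. The transition state has a single imaginary frequency of 438i cm-1, and the path runs in one stage.

Next come the energies. Energies are given in electronic energy at ωB97M-V/def2-TZVP//B3LYP-D3(BJ)/def2-SVP in the gas phase, unless something else is named, and a barrier is counted from the separated molecules. Starting from the complex of the two partners, the climb comes out as an 8.1 kcal/mol barrier in electronic energy above the complex of the two partners at ωB97M-V/def2-TZVP//B3LYP-D3(BJ)/def2-SVP in the gas phase. Counted from the separated molecules, the step has a -4.5 kcal/mol barrier in electronic energy above the separated molecules at ωB97M-V/def2-TZVP//B3LYP-D3(BJ)/def2-SVP in the gas phase. The blind forecast of 4.0 kcal/mol for the barrier in electronic energy above the separated molecules at ωB97M-V/def2-TZVP//B3LYP-D3(BJ)/def2-SVP in the gas phase was 8.5 kcal/mol too high. The minus sign means that the saddle point lies below the separated molecules, which first bind to a complex 12.6 kcal/mol below them.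

Once over the top, the step ends with a -42.5 kcal/mol reaction energy in electronic energy between the separate, relaxed molecules of the two sides at ωB97M-V/def2-TZVP//B3LYP-D3(BJ)/def2-SVP in the gas phase. What does it cost to bend the molecules into shape for the transition state? The electronic distortion energy of partner B at B3LYP-D3(BJ)/def2-SVP in the gas phase, 7.4 kcal/mol, is smaller than that of partner A, 18.6 kcal/mol. Against that cost stands an electronic interaction energy of -34.1 kcal/mol between the two distorted partners at the transition state at B3LYP-D3(BJ)/def2-SVP in the gas phase.

Turn now to the hydrogen in transit. The optimised structure has O6-H1 measuring 1.42 Å at the transition state. The forecast of 1.40 Å for O6-H1 was 0.02 Å too short, which counts as a hit. On the side of the alcohol, the same structure has O1-H1 measuring 1.09 Å. The forecast of 1.08 Å for O1-H1 was 0.01 Å too short, which counts as a hit. For reference, the two ends of the path supply O1-H1 measuring 0.99 Å at the reactant end of the path and O6-H1 measuring 0.98 Å at the product end of the path. The new carbon-oxygen link has C2-O1 measuring 2.02 Å at the transition state, and the finished molecule has C2-O1 measuring 1.42 Å at the product end of the path.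

How far have the bonds come at the top of the path? By bond order is meant the Wiberg bond order in the IAO basis, by charge the IAO charge, at B3LYP-D3(BJ)/def2-SVP. The calculation assigns a C2-O1 bond order of 0.33 at the transition state, an O6-H1 bond order of 0.30 and an O1-H1 bond order of 0.58. Between the two molecules, partner A has taken up 0.05 e of charge at the transition state, and partner B has given up 0.05 e of charge at the transition state. Set against the two ends of the path, C2-O1 has made 34% of its change in bond order at the transition state. O6-H1 has made 25% of its change in bond order, and O1-H1 has made 24% of its change in bond order. On average the three forming and breaking bonds stand at 28% of their change in bond order. The blind forecast that the transition state would be early holds: this is an early transition state.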